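`COC(=O)C[C:1]#[N+:7][S-:8].COC(=O)[C:9]#[C:6]C(F)(F)F`

C1-C9 and S8-C6 are the two bonds to make in `COC(=O)C[C:1]#[N+:7][S-:8].COC(=O)[C:9]#[C:6]C(F)(F)F>>COC(=O)C[c:1]1[n:7][s:8][c:6](C(F)(F)F)[c:9]1C(=O)OC`. As drawn, from left to right, this step is a 1,3-dipolar cycloaddition of a nitrile sulfide to an alkyne. Nothing drawn has to break outright: no atom pair that is bonded on the left comes apart on the right. The nitrile sulfide `COC(=O)C[C:1]#[N+:7][S-:8]` brings three reacting atoms in a chain: C1, N7 and S8. C1 is triple-bonded to N7, N7 carries a formal positive charge and S8, at the end of the chain, a formal negative charge. Beyond the triple bond, C1 carries a methylene group, and that methylene holds a methyl ester. The alkyne `COC(=O)[C:9]#[C:6]C(F)(F)F` has its triple bond between C9 and C6. A methyl ester sits directly on C9, and a trifluoromethyl group sits on C6. The new bond C1-C9 joins the nitrile carbon to the ester-bearing alkyne carbon, and the new bond S8-C6 joins the sulfur to the carbon with the trifluoromethyl group. On the right stands one molecule, `COC(=O)C[c:1]1[n:7][s:8][c:6](C(F)(F)F)[c:9]1C(=O)OC`, an isothiazole: a five-membered ring of three carbons, one nitrogen and one sulfur. C1-N7, triple on the left, is a ring bond on the right, and the same goes for C9-C6. The formal charges on N7 and S8 are gone from the product. Throughout this class two molecules become one; for both reaction energies the reactant side's energy is taken off the product side's: a difference between the separate, relaxed molecules of the two sides; energies, geometries and harmonic frequencies alike come from B3LYP-D3(BJ)/def2-SVP, gas phase; 298.15 K, every species an ideal gas at 1 atm. This step's reaction energy: -93.4 kcal/mol in electronic energy, -72.8 kcal/mol in free energy; the correction is +20.6 kcal/mol. +18.0 kcal/mol is the entropy term by itself: two freely moving molecules have become one, which trades translation and rotation for vibration; beside the entropy term stands +2.6 kcal/mol of zero-point energy and thermal enthalpy. Over all 22,021 computed steps in which two molecules become one, whatever their class, none larger than 28 non-hydrogen atoms, around a median of +18.1 kcal/mol, four in five of the corrections lie from +16.1 kcal/mol to +19.7 kcal/mol; for a similar step of a class not counted here: add 18.1 kcal/mol to its electronic reaction energy; margin 2.0 kcal/mol. That margin comes from the classes counted, most of them cycloadditions, and does not hold for every class: many steps that join two molecules add only about 15 kcal/mol. Counting this class alone, 396 steps give a median correction of +17.4 kcal/mol, four in five between +15.9 kcal/mol and +19.4 kcal/mol; the step told here stands over that range. The class's rule gives a further step's reaction energy in free energy as its electronic reaction energy plus 17.4 kcal/mol, give or take 2.0 kcal/mol, that range's farthest reach from its median; it is the correction's spread that the margin measures: how accurate the reaction energy is at this level is another matter. Here the rule by the count of molecules yields -75.3 kcal/mol and the calculation -72.8 kcal/mol: a gap of 2.5 kcal/mol, outside that rule's margin of 2.0 kcal/mol. By the class's rule the estimate is -93.4 kcal/mol plus 17.4 kcal/mol, or -76.0 kcal/mol: a gap of 3.2 kcal/mol to the computed -72.8 kcal/mol, outside that rule's margin of 2.0 kcal/mol; of the two the rule by the count of molecules lands nearer.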